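`C[C@@H:3]1[CH2:4][C:9](C(=O)C(F)(F)F)=[N:2]1>>C/[CH:3]=[N:2]/[C:9](C(=O)C(F)(F)F)=[CH2:4]`

`C[C@@H:3]1[CH2:4][C:9](c2c(F)c(F)c(F)c(F)c2F)=[N:2]1>>C/[CH:3]=[N:2]/[C:9](c1c(F)c(F)c(F)c(F)c1F)=[CH2:4]`

Each of the two reactions drawn here, read from left to right, is a four-electron ring opening of a 1-azetine.

What stays the same in both reactions is the ring and everything that happens to it. Each starting molecule is a four-membered ring of three carbons and one nitrogen, carrying a methyl group and one other group. Going round the ring, C3 holds the methyl group and a hydrogen, C4 is a methylene carbon, C9 holds the group that differs, and N2 completes the ring, double-bonded to C9 and single-bonded to C3. C4-C3 breaks in both reactions. In the same step, N2-C3 rises to a double bond, C4-C9 rises to a double bond, and C9-N2 drops to a single bond.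

The one change between the two reactions sits on C9. In the trifluoroacetyl member it is a trifluoroacetyl group, joined to C9 through its carbonyl carbon, which in turn carries a trifluoromethyl group. In the pentafluorophenyl member it is a pentafluorophenyl group, a benzene ring joined to C9 through one ring carbon, with fluorine on each of the other five. C9 keeps the same three neighbours from start to finish, and it stands next to C4, one end of the bond that breaks. Each product is an open chain running from the methyl group through C3, N2 and C9 to C4, a methylene end, with the changed group on C9.

Both members' barriers are counted from the reactant at its lowest located minimum; the barriers are told in electronic energy, in the gas phase; two barriers that lie 1.0 kcal/mol or less apart count as too close to call; no structure is optimised anew for either level: the geometries are those of B3LYP-D3(BJ)/def2-SVP.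

At B3LYP-D3(BJ)/def2-SVP the calculation gives 30.1 kcal/mol for the trifluoroacetyl member and 32.6 kcal/mol for the pentafluorophenyl member; between the two lies a gap of 2.5 kcal/mol, the trifluoroacetyl member being the lower.

At B3LYP-D3(BJ)/def2-TZVP, the trifluoroacetyl member has a barrier of 28.6 kcal/mol and the pentafluorophenyl member one of 30.9 kcal/mol: the trifluoroacetyl member has the lower one, by 2.3 kcal/mol.

The barriers move by -1.5 kcal/mol for the trifluoroacetyl member and by -1.7 kcal/mol for the pentafluorophenyl member between B3LYP-D3(BJ)/def2-SVP and B3LYP-D3(BJ)/def2-TZVP; the gap between the two, counted as the pentafluorophenyl member's barrier less the trifluoroacetyl member's, changes from +2.5 kcal/mol to +2.3 kcal/mol, by 0.2 kcal/mol.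

Across 399 counted pairs of 336 reactions in this class, the same change of level moves a barrier by 1.3 kcal/mol in the median and a pair's gap by 0.3 kcal/mol, sizes without sign; eight of ten gaps move by 1.0 kcal/mol or less; the order that is called at B3LYP-D3(BJ)/def2-SVP, in 266 pairs, stands at B3LYP-D3(BJ)/def2-TZVP in 243, is turned round in none and is too close to call in 23; this pair is among those counted.

With a further pair of the class in view, what the gap is at B3LYP-D3(BJ)/def2-SVP serves as the estimate at B3LYP-D3(BJ)/def2-TZVP, and 1.0 kcal/mol is what eight of ten keep within; against a gap's 0.3 kcal/mol, a barrier's own median move is 1.3 kcal/mol: twice as much or more; these numbers leave aside how near either level comes to the truth.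

For this pair the gap's move is 0.2 kcal/mol: within the 1.0 kcal/mol of eight in ten; the order of the two holds, with the trifluoroacetyl member the lower at B3LYP-D3(BJ)/def2-SVP as at B3LYP-D3(BJ)/def2-TZVP.

How often such an estimate holds was counted on some computed cases of the class; for further cases it may hold less often.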